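`[Pd:2]([CH2:5][CH2:6]c1c(c(C)cc2C[C@@H](C(=O)O)Oc12)Cl)(<-[C:3]1N(C)C(C)=C(N1C)C)[Br:1]>>[PdH:2]<-1([Br:1])(<-[C:3]2N(C)C(C)=C(C)N2C)<-[CH2:5]=[CH:6]1c1c(Cl)c(C)cc2C[C@H](Oc21)C(O)=O`

Begin at the carboxylic acid group. It hangs on a saturated ring carbon, a stereocentre bonded to the ring oxygen on one side and to a methylene group on the other, and these atoms complete a five-membered ring fused to a benzene ring. Walking round the benzene ring from the methylene side, one meets a ring hydrogen, then a methyl group, then a chlorine, and then the ring carbon that carries C6; the next ring carbon holds the ring oxygen. C6 bears H6 and one further hydrogen, and it is bonded to C5, a methylene carbon, which is bonded to Pd2. The walk ends at the metal. The ligands on Pd2 at the start include a tetramethyl imidazolylidene carbene and bromide. The step is a beta-hydride elimination at palladium. As drawn, Pd2-H6 forms, and C6-H6 breaks; C6 joins Pd2 as part of the bound alkene. The origin of structures and energies is a neural network potential named OrbMol v2. An arrow marks a ligand atom that lends electrons to the metal, and neighbouring carbons with arrows are held side-on as one unit.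

Is H6 free of the metal at the start? Though it is not drawn, at the start H6 and C6 are already held by Pd2, an agostic contact. How do the groups on Pd2 stand to one another? On Pd2, C5 lies opposite C3 at the start and the former H6 opposite Br1 at the end, and no rearranged form was calculated.

Where does the hydrogen stand at the transition state? C6-H6 moves from 1.21 Å in the first minimum to 1.63 Å at the transition state. At the transition state Pd2-H6 is 1.56 Å, in the second minimum 1.54 Å. Does the metal keep hold of the carbon pair? Pd2-C6 is 2.29 Å in the first minimum and 2.23 Å at the saddle point. Pd2-C5 is 2.01 Å in the first minimum, 2.11 Å at the saddle and 2.26 Å in the second minimum. C5-C6 is 1.49 Å in the first minimum, 1.41 Å in the transition state and 1.36 Å in the second minimum. What do the two other ligands do meanwhile? Pd2-C3 goes from 2.10 Å in the first minimum to 2.05 Å at the saddle and to 1.99 Å in the second minimum. At the transition state Pd2-Br1 stands at 2.51 Å; it is 2.45 Å in the first minimum and 2.56 Å in the second minimum.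

OrbMol v2 aims to copy ωB97M-V/def2-TZVPD; a small network trained at that level on similar steps corrected the electronic energies. The energies complete the walk. The measure is gas-phase electronic energy, from the first minimum. From there the path passes through a saddle point 1.7 kcal/mol above the start. A single initial conformer lies behind the barrier. The second minimum sits 4.0 kcal/mol below the first. Two remarks attach to these energies. One barrier of the step, forward or back, is near the error of the method. The electronic energies contain no zero-point energy, and a hydrogen moves in this step. The earlier and later steps of the cycle were not computed.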